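What is the barrier of the step `CC/[CH:2]=[N+:1](/C)[O-:5].C1CC1[CH:4]=[CH2:7]>>CC[C@H:2]1[N:1](C)[O:5][C@H:4](C2CC2)[CH2:7]1`, and which numbers can stand for it? In the drawn structures, C2 carries an ethyl group and a hydrogen and is double-bonded to N1. N1 carries a methyl group and O5, with a formal plus charge on N1 and a formal minus charge on O5. In the other molecule, C4 carries a cyclopropyl group and is double-bonded to C7, a methylene end. The step drawn here, read from left to right, is a 1,3-dipolar cycloaddition of a nitrone to an alkene. Two bonds form, C2-C7 and O5-C4, and the five atoms C2, N1, O5, C4 and C7 close into a ring. C2-N1 drops to a single bond, and so does C7-C4. The transition state treated here is the endo one.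

The forecaster reasoned that the alkene would lack electronic activation. It thought that the cyclopropyl group on C4 would be a mild donor giving a slight acceleration. The forecaster judged that the ethyl group on C2 and the methyl group on N1 would hinder the two ends somewhat. The forecaster reasoned that trading two pi bonds for two sigma bonds would make the step exothermic. It expected the new five-membered ring and the weak oxygen-nitrogen bond to give part of that energy back.

Now to the energies. The level is ωB97M-V/def2-TZVP//B3LYP-D3(BJ)/def2-SVP in the gas phase, the energies are given in electronic energy and a barrier is counted from the separated molecules, unless something else is named. The calculation gives a barrier that comes to 15.3 kcal/mol in electronic energy above the separated molecules at ωB97M-V/def2-TZVP//B3LYP-D3(BJ)/def2-SVP in the gas phase. The blind forecast of 16.0 kcal/mol for the barrier in electronic energy above the separated molecules at ωB97M-V/def2-TZVP//B3LYP-D3(BJ)/def2-SVP in the gas phase came out 0.7 kcal/mol too high, which counts as a hit.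

The same saddle point carries other numbers once the kind of energy changes. Zero-point energy enters first, in a barrier that comes to 16.6 kcal/mol in electronic energy with zero-point energy above the separated molecules at ωB97M-V/def2-TZVP//B3LYP-D3(BJ)/def2-SVP in the gas phase. The enthalpy of activation is the enthalpy of the saddle point minus that of the separated molecules. Enthalpy gives a barrier that comes to 16.0 kcal/mol in enthalpy above the separated molecules at ωB97M-V/def2-TZVP//B3LYP-D3(BJ)/def2-SVP in the gas phase. Free energy comes next, as a barrier that comes to 29.3 kcal/mol in free energy (harmonic, 1 atm) above the separated molecules at ωB97M-V/def2-TZVP//B3LYP-D3(BJ)/def2-SVP in the gas phase. Treating the low modes apart gives a barrier that comes to 30.0 kcal/mol in free energy (low modes after Grimme, 1 atm) above the separated molecules at ωB97M-V/def2-TZVP//B3LYP-D3(BJ)/def2-SVP in the gas phase. The standard state is the last choice here, and the harmonic treatment shows a barrier that comes to 27.4 kcal/mol in free energy (harmonic, 1 M) above the separated molecules at ωB97M-V/def2-TZVP//B3LYP-D3(BJ)/def2-SVP in the gas phase. With the low modes treated apart, the same standard state shows a barrier that comes to 28.1 kcal/mol in free energy (low modes after Grimme, 1 M) above the separated molecules at ωB97M-V/def2-TZVP//B3LYP-D3(BJ)/def2-SVP in the gas phase.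

Now the level of theory. The barrier in electronic energy above the separated molecules in the gas phase, always with the saddle point and the minima on both sides as optimised at B3LYP-D3(BJ)/def2-SVP, comes to 9.9 kcal/mol at B3LYP-D3(BJ)/def2-SVP, 17.8 kcal/mol at B3LYP/6-31G(d), 12.1 kcal/mol at ωB97X-D/def2-SVP and 15.3 kcal/mol at ωB97M-V/def2-TZVP. Taken one at a time, in electronic energy in the gas phase, the change from B3LYP-D3(BJ)/def2-SVP to B3LYP/6-31G(d)//B3LYP-D3(BJ)/def2-SVP raises the barrier, counted from the separated molecules, by 7.9 kcal/mol. Likewise, in electronic energy in the gas phase, the change from B3LYP-D3(BJ)/def2-SVP to ωB97X-D/def2-SVP//B3LYP-D3(BJ)/def2-SVP raises the barrier, counted from the separated molecules, by 2.2 kcal/mol.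

Continuum solvent comes last: at B3LYP-D3(BJ)/def2-SVP, in electronic energy, a conductor-like polarizable continuum model of acetonitrile in place of the gas phase raises the barrier, counted from the separated molecules, by 3.2 kcal/mol. Beside it, at B3LYP-D3(BJ)/def2-SVP, in electronic energy, the SMD (solvation model based on density) continuum model of acetonitrile in place of the gas phase raises the barrier, counted from the separated molecules, by 3.1 kcal/mol. For the other solvent, at B3LYP-D3(BJ)/def2-SVP, in electronic energy, a conductor-like polarizable continuum model of toluene in place of the gas phase raises the barrier, counted from the separated molecules, by 1.7 kcal/mol. Beside that, at B3LYP-D3(BJ)/def2-SVP, in electronic energy, the SMD (solvation model based on density) continuum model of toluene in place of the gas phase raises the barrier, counted from the separated molecules, by 2.2 kcal/mol.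

The ring closure ends the step. The path shows a reaction energy that comes to -26.5 kcal/mol in electronic energy between the minima at the two ends of the path at ωB97M-V/def2-TZVP//B3LYP-D3(BJ)/def2-SVP in the gas phase. It also shows a reaction energy that comes to -20.4 kcal/mol in electronic energy between the minima at the two ends of the path at B3LYP-D3(BJ)/def2-SVP in the gas phase. The two sides have a reaction energy that comes to -33.9 kcal/mol in electronic energy between the separate, relaxed molecules of the two sides at ωB97M-V/def2-TZVP//B3LYP-D3(BJ)/def2-SVP in the gas phase. The blind forecast of -26.0 kcal/mol for the reaction energy in electronic energy between the separate, relaxed molecules of the two sides at ωB97M-V/def2-TZVP//B3LYP-D3(BJ)/def2-SVP in the gas phase came out 7.9 kcal/mol too high.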